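In `COC(=O)[C@H]1[C@H](OC)[C@H:7]2[CH:9]=[N:3][C@@H:5]1[N:1]=[N:2]2>>COC(=O)[C@H]1[C@H](OC)[CH:7]=[CH:9][N:3]=[CH:5]1.[N:2]#[N:1]`, the ester group sits on the ring carbon next to C5 and the methoxy group on the ring carbon next to C7; neither group stands on a reacting atom itself. Those two substituted carbons are bonded to each other. C5 carries one hydrogen and is bonded to N3 and N1. C7 carries one hydrogen and is bonded to C9 and N2. C9 carries one hydrogen and a double bond to N3. N1 and N2 are joined by a double bond and form a two-atom link between C5 and C7, across the ring made up of C5, N3, C9, C7 and the two substituted carbons. The bonds C7-N2 and N1-C5 break, and N1 and N2 leave as dinitrogen, held by a triple bond. C7-C9 rises to a double bond, C5-N3 rises to a double bond, and N3-C9 drops to a single bond. The ring left behind is six-membered, with one nitrogen and two double bonds.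

30 reactions that we have computed ourselves make up a card (the numbers of one class's reactions, counted together) of this reaction's class: each is, as drawn, a retro-Diels-Alder loss of dinitrogen from the bridged adduct of an azine and an alkene or allene; they all start from the adduct of 3-methyl-1,2,4,5-tetrazine, pyridazine or a 1,2,4-triazine, and a monosubstituted alkene, an (E)-1,2-disubstituted alkene, a 1,1-disubstituted alkene or a cyclopropene; each holds 13 to 15 non-hydrogen atoms in all. A barrier counts from the minimum at the reactant end of the path; all energies are electronic, at ωB97M-V/def2-TZVP//B3LYP-D3(BJ)/def2-SVP in the gas phase. The card's barriers have a median of 10.2 kcal/mol; eight of ten lie between 9.3 kcal/mol and 12.6 kcal/mol. Tried on its own members, each left out in turn, the median of the others misses the calculated barrier by 1.1 kcal/mol on the mean; 83% of these estimates lie within two kcal/mol. For this reaction the estimate, the median of the other members, is 10.2 kcal/mol. This reaction's barrier from the calculation itself is 10.3 kcal/mol. This barrier lies inside the span in which eight of ten of the card's barriers lie. By 0.1 kcal/mol the estimate is too low: a miss smaller than the card's mean error, 1.1 kcal/mol. The two breaking bonds go by length on the card: the shorter of each reaction with the shorter ones, the longer with the longer; at the saddle point, the shorter breaking bond (N1-C5 here) spans 1.77 Å to 1.81 Å over the card's middle eight tenths, is estimated at 1.80 Å and calculated at 1.79 Å; the longer breaking bond (C7-N2 here) spans 1.83 Å to 1.88 Å over the card's middle eight tenths, is estimated at 1.84 Å and calculated at 1.85 Å.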